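`[H]/N=[C:2](\C)[C:1](=C)[CH:5]=[O:3]`

Notes to self on the fork from `[H]/[N:7]=[C:2](\C)[C:1](=C)[CH:5]=O`. Reading the drawing: C1 is the hub. It carries a terminal methylene group by a double bond, the formyl carbon C5, and the imine carbon C2. C2 bears a methyl group and is doubly bonded to N7, which has one hydrogen. C5 bears one hydrogen and the carbonyl oxygen, called O3 in the second labelling, `[H]/N=[C:2](\C)[C:1](=C)[CH:5]=[O:3]`.

Channel 1 is `[H]/[N:7]=[C:2](\C)[C:1](=C)[CH:5]=O>>C=[C:1]=[C:2](C)[NH:7][CH:5]=O`. C5-N7 forms and C1-C5 breaks, so the formyl group sits on nitrogen in the product `C=[C:1]=[C:2](C)[NH:7][CH:5]=O`. The reacting atoms C1, C2, N7 and C5 make a ring of four at the saddle point.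

Channel 2 is `[H]/N=[C:2](\C)[C:1](=C)[CH:5]=[O:3]>>[H]/N=[C:2](\C)[O:3][CH:5]=[C:1]=C`. C2-O3 forms and C2-C1 breaks, so the imine carbon sits on oxygen in the product `[H]/N=[C:2](\C)[O:3][CH:5]=[C:1]=C`. The ring of four is C1, C5, O3 and C2. Both products show C1 as the middle carbon of an allene.

What would one expect from the structures alone? The forecaster reasoned that in channel 1 the nitrogen lone pair attacks the formyl carbon, a good nucleophile meeting the best electrophilic site in the molecule. It thought that such an acyl transfer could escape part of the penalty of a four-membered cyclic arrangement. The forecaster argued that the amide character of the product should stabilise it, and that some of this should be felt at the saddle point. For channel 2 the forecaster reasoned that oxygen is the poorer nucleophile and the imine carbon the weaker electrophile, and that the carbon-carbon bond to be given up should cost more. The forecaster judged that the conjugation through oxygen in that product would count for less. The forecaster expected that channel 1 would have the lower barrier, by a clear gap.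

Now the saddle points, one picture each. A word on the measure: the bond orders are of Wiberg's kind, in the IAO basis, at B3LYP-D3(BJ)/def2-SVP on the data set's geometries. In channel 1, C5-N7 stands at 66% of its change in bond order at the transition state of channel 1, and C1-C5 stands at 53% of its change in bond order. In channel 2, C2-O3 stands at 52% of its change in bond order at the transition state of channel 2, and C2-C1 stands at 56% of its change in bond order. On that pair: at the transition state of channel 2, C2-C1 and C2-O3 are about equally far along. On position: the transition state is central in both channels. On how evenly the bonds change: the synchronicity at the transition state of channel 1, 0.89, is smaller than that at the transition state of channel 2, 0.96.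

Energies next, and the convention for them: barriers are counted from the reactant as the data set optimised it on its own; unless something else is named they are given in electronic energy, in the gas phase, at B3LYP-D3/TZVP. The energies are the RGD1 data set's own, at B3LYP-D3/TZVP; the set assigned each saddle point to its reaction with a trained classifier and reports no path followed from any of them at a DFT level; bond orders and charges are ours, at B3LYP-D3(BJ)/def2-SVP on the data set's geometries. On which barrier is which, the calculation gives this much: the blind forecast that channel 1 would have the lower barrier holds: the barrier in electronic energy at B3LYP-D3/TZVP in the gas phase (above the reactant as the data set optimised it on its own) on channel 2, 76.2 kcal/mol, is higher than that on channel 1, 48.2 kcal/mol. For the fork itself, the barrier in electronic energy at B3LYP-D3/TZVP in the gas phase (above the reactant as the data set optimised it on its own) of channel 2 lies 28.0 kcal/mol above that of channel 1. The calculation's verdict: channel 1 is favoured over channel 2, of the channels that the data set holds from this reactant. For the two product sides, the reaction energy in electronic energy at B3LYP-D3/TZVP in the gas phase (between the molecules of the two sides, each as the data set optimised it on its own) on channel 1, 5.2 kcal/mol, is lower than that on channel 2, 22.3 kcal/mol. On the size of the gap: the blind forecast of 9.0 kcal/mol for the gap by which channel 1 would lie below the other, both barriers taken in electronic energy at B3LYP-D3/TZVP in the gas phase (above the reactant as the data set optimised it on its own), came out 19.0 kcal/mol too small.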